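Two carbonyl groups stand side by side in this reactant, one a ketone and one the carbonyl of a cyclic ester, and a biaryl group stands on the alkene carbon joined to the ring oxygen: `Clc1cccc(-c2ccc([C:9]3=[CH:1][C:6](=[O:4])[C:8](=[O:7])[O:3]3)cc2)c1>>Clc1cccc(-c2ccc([C:9]([CH:1]=[C:6]=[O:4])=[O:3])cc2)c1.[C-:8]#[O+:7]`. The step drawn here, read from left to right, is a loss of carbon monoxide from a furan-2,3-dione to an alpha-oxoketene.

The reactant has a five-membered ring of four carbons and one oxygen. C9 is double-bonded to C1, C1 is joined to the ketone carbon C6, C6 to the ester carbon C8, C8 to the ring oxygen O3, and O3 back to C9. C1 carries one hydrogen. O4 is the ketone oxygen on C6, and O7 is the carbonyl oxygen on C8. The substituent on C9 is a benzene ring linked at its para position to a second benzene ring, and that second ring carries a chlorine meta to the link.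

Two bonds break: O3-C8 and C8-C6. C8 leaves with O7 as carbon monoxide, and C8-O7 rises to a triple bond. O3 is then bonded to C9 alone, and O3-C9 rises to a double bond, which makes C9 a ketone carbon bearing the biaryl group. C1-C9 drops to a single bond. C6-C1 rises to a double bond, and C6 with O4 forms the ketene end of the open-chain product.

Every structure stays as optimised in the gas phase; a solvent model changes the energy alone; barriers are told in electronic energy, at B3LYP-D3(BJ)/def2-SVP; barriers are heights above the reactant at its lowest located minimum. For this step the calculation gives a barrier of 32.1 kcal/mol in a conductor-like polarizable continuum model of acetonitrile and of 33.3 kcal/mol in the SMD (solvation model based on density) continuum model of acetonitrile; that makes a shift of +1.2 kcal/mol. Looking at all 368 counted steps of this class, the median shift of the barrier is +1.2 kcal/mol; eight of ten lie between +0.9 kcal/mol and +1.5 kcal/mol; this step is one of the counted; it lies within that span. When a further step of the class is taken up, the barrier in the SMD model of acetonitrile is estimated as the one in the conductor-like model of acetonitrile plus 1.2 kcal/mol; the margin on that is 0.3 kcal/mol, the farthest that the span runs from its median; the margin is on the shift alone, not on how true either model is. Put to this step, the rule gives 32.1 kcal/mol plus 1.2 kcal/mol, or 33.3 kcal/mol: to the tenth the barrier computed in the SMD model of acetonitrile; had nothing been added, 1.2 kcal/mol would lie between the two.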